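Shown `C[C:5]1=[C:1](c2ccc(C#N)cc2)[CH2:6]O[CH2:8]1>>C[c:5]1[c:1](-c2ccc(C#N)cc2)[cH:6]o[cH:8]1.[H][H]`, the forecaster thought first of a single motion around the ring. It pictured C8-H8 and H6-C6 stretching and H6 and H8 closing on each other.

The step drawn here, read from left to right, is a loss of dihydrogen from a five-membered ring (a 1,4-elimination across the ring).

The drawing gives the pieces to work with. The ring has five atoms: C5 and C1, joined by the drawn double bond, then C6, the ring oxygen and C8. Both C6 and C8 are bonded to that oxygen. H6 is on C6 and H8 is on C8. C5 carries a methyl group, and C1 carries a para-cyanophenyl group. On the way across, H6-C6 and C8-H8 break and H6-H8 forms.

The forecaster judged that the two groups would have a limited say because they were on the alkene carbons and on no reacting atom. It reasoned that the pull of the aryl group would slightly weaken the stabilisation of the new ring. It also reasoned that this pull would slightly loosen the neighbouring carbon-hydrogen bonds. It expected these two effects to largely cancel. The barrier should then look like that of the parent ring without the two groups. The forecaster argued that the height of the saddle would come from breaking two strong carbon-hydrogen bonds and from forming a hydrogen-hydrogen bond over a long distance.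

The two reacting sites should be nearly equivalent, so both carbon-hydrogen bonds should stretch to a similar degree. The forecaster expected the difference between the aryl and methyl groups to leave C8-H8 marginally shorter than H6-C6. It reasoned that a bond-breaking partway done would put the transition state between early and late, and that central was the best word for it.

The height of the climb is the first thing to settle. Barriers are counted from the reactant at its lowest located minimum; unless something else is named they are given in free energy (low modes after Grimme, 1 M), in the gas phase, at ωB97M-V/def2-TZVP//B3LYP-D3(BJ)/def2-SVP. For the path from `CC1=C(c2ccc(C#N)cc2)COC1` to the two products, the calculation gives a 49.9 kcal/mol barrier in free energy (low modes after Grimme, 1 M) above the reactant at its lowest located minimum at ωB97M-V/def2-TZVP//B3LYP-D3(BJ)/def2-SVP in the gas phase. The blind forecast of 49.0 kcal/mol for the barrier in free energy (low modes after Grimme, 1 M) above the reactant at its lowest located minimum at ωB97M-V/def2-TZVP//B3LYP-D3(BJ)/def2-SVP in the gas phase was 0.9 kcal/mol too low, which counts as a hit.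

Now the geometry at the top of that climb. The optimised structure has a single imaginary frequency of 1575i cm-1. Within that mode, of the stretching of the three forming and breaking bonds in the imaginary mode, H6-H8 makes up 52%. On the carbon side, of the stretching of the three forming and breaking bonds in the imaginary mode, H6-C6 makes up 24%, and of the stretching of the three forming and breaking bonds in the imaginary mode, C8-H8 makes up 24%.

The two carbon-hydrogen bonds start from an H6-C6 distance of 1.11 Å at the reactant end of the path and a C8-H8 distance of 1.11 Å. Take the bond at C6 next, with an H6-C6 distance of 1.50 Å at the transition state. The forecast of 1.49 Å for H6-C6 was 0.01 Å too short, which counts as a hit. The bond at C8 comes out with a C8-H8 distance of 1.52 Å. The forecast of 1.47 Å for C8-H8 was 0.05 Å too short, which counts as a hit. Between the two hydrogens themselves the structure has an H6-H8 distance of 1.05 Å, and the free molecule ends with an H6-H8 distance of 0.76 Å at the product end of the path.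

Lengths are one measure, and electrons give another. Charges are IAO charges and bond orders are Wiberg bond orders in the IAO basis, at B3LYP-D3(BJ)/def2-SVP. The two departing hydrogens begin as H6 with a charge of 0.11 e at the reactant end of the path and H8 with a charge of 0.12 e. Next come H6 with a charge of 0.00 e at the transition state and H8 with a charge of 0.00 e. The ring carbons bearing them begin as C6 with a charge of -0.03 e at the reactant end of the path and C8 with a charge of -0.03 e. Next come C6 with a charge of 0.01 e at the transition state and C8 with a charge of 0.01 e.

The bonds being broken come next. For these two, the bond order of H6-C6 at the transition state, 0.46, and that of C8-H8, 0.45, are about the same. The link between the hydrogens has a bond order of 0.43 for H6-H8 at the transition state. Inside the ring the calculation has a bond order of 1.20 for C6-C1, a bond order of 1.23 for C5-C8 and a bond order of 1.51 for C1-C5.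

What remains is where the transition state stands on the way across. H6-C6 stands at 50% of its change in bond order, and C8-H8 stands at 52% of its change in bond order. H6-H8 stands at 43% of its change in bond order. On average the three forming and breaking bonds stand at 48% of their change in bond order. C8-H8 and H6-C6 are about equally far along at the transition state. The blind forecast that the transition state would be central holds: the transition state is central.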